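Which bonds have to be made and broken here, and between which labelled atoms? You read them off the reaction as drawn: `COC(OC)[C:10](=[O:8])[CH:2]=[C:4]=[O:6].C[C:7](C(F)(F)F)=[O:5]>>COC(OC)[C:10]1=[CH:2][C:4](=[O:6])[O:5][C@@:7](C)(C(F)(F)F)[O:8]1`. The step drawn here, read from left to right, is a [4+2] cycloaddition of an alpha-oxoketene with a carbonyl compound to a 1,3-dioxin-4-one.

Start with the two molecules. The one on the left holds the ketene unit: C2 carries one hydrogen and is double-bonded to C4, and C4 is double-bonded to O6. Next to C2 stands C10, a ketone carbon with O8 as its carbonyl oxygen. C10 also bears a dimethoxymethyl group, a carbon with two methoxy groups and one hydrogen. The partner is a ketone as well: its carbonyl carbon C7 is double-bonded to O5 and bears a methyl group and a trifluoromethyl group.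

What has to be made? Two new bonds form, O8-C7 and C4-O5. You see how the partners are joined: the ketone oxygen of each molecule ends up on a carbon of the other. And what has to be broken? As drawn, no pair of bonded atoms ends up apart, and no hydrogen moves. Three double bonds give way instead: O8-C10 drops to a single bond, C2-C4 drops to a single bond, and C7-O5 drops to a single bond. In exchange, C10-C2 rises to a double bond. O6 stays on C4, doubly bonded in the reactant and the product alike.

What is new in the product? A six-membered ring of C10, C2, C4, O5, C7 and O8. C7 now bears two ring oxygens beside its methyl and trifluoromethyl groups and is drawn as a stereocentre. The dimethoxymethyl group stays on C10, now a ring carbon of the new double bond.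

Barriers from the complex of the two partners, in electronic energy, in the gas phase, on geometries optimised at B3LYP-D3(BJ)/def2-SVP. The barriers here count from the complex to which the two molecules first bind: at B3LYP-D3(BJ)/def2-SVP it lies 9.4 kcal/mol below them, and from them the barrier would read -1.7 kcal/mol, a negative number. The depth of the complex is no sharp number here: in a double-zeta basis close partners borrow each other's basis functions, and that lowers both the complex and the transition state by a few kcal/mol against the separated molecules. +1.7 kcal/mol: by so much this step's barrier moves from B3LYP-D3(BJ)/def2-SVP, 7.7 kcal/mol, to B3LYP-D3(BJ)/def2-TZVP, 9.4 kcal/mol. Over 248 steps of the class, computed alike, that change has a median of +1.7 kcal/mol; its middle eight tenths run from +0.8 kcal/mol to +2.4 kcal/mol: this step lies inside that span. What to allow for on a next step of this class computed alike: 0.9 kcal/mol around the barrier at B3LYP-D3(BJ)/def2-SVP with the class's median added, as in eight of ten or more of these steps. On this step itself 7.7 kcal/mol with the median added gives 9.4 kcal/mol, 0.0 kcal/mol from the 9.4 kcal/mol at B3LYP-D3(BJ)/def2-TZVP: within that allowance; taken as it is, the barrier at B3LYP-D3(BJ)/def2-SVP misses that at B3LYP-D3(BJ)/def2-TZVP by 1.7 kcal/mol; this step is one of the 248 steps counted.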